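How far along its path does the saddle point of this step lie, and does the step go with its class in that respect?

The structures in `CCC[C:4]#[N+:5][S-:7].FC(F)[C:2]#[CH:3]>>CCC[c:4]1[n:5][s:7][c:2](C(F)F)[cH:3]1` carry a propyl group on C4 of the nitrile sulfide, a difluoromethyl group on C2 of the alkyne and one hydrogen on C3. N5 and S7 carry no group at all: N5 bears the formal positive charge, and S7, at the end of the chain, bears the formal negative charge. The carbon next to C2 holds two fluorine atoms and one hydrogen, and the carbon next to C4 is the methylene end of the propyl group. As drawn, from left to right, this step is a 1,3-dipolar cycloaddition of a nitrile sulfide to an alkyne.

The nitrile sulfide `CCC[C:4]#[N+:5][S-:7]` supplies a chain of three reacting atoms, C4, N5 and S7, with a triple bond between C4 and N5 and a single bond between N5 and S7. The alkyne `[CH:3]#[C:2]C(F)F` supplies two reacting atoms, C2 and C3, joined by a triple bond, and C3 is its hydrogen-bearing end. Two bonds form in this step. C4-C3 forms between the propyl-bearing carbon and the hydrogen-bearing carbon of the alkyne. S7-C2 forms between the terminal sulfur and the carbon that bears the difluoromethyl group. C4-N5 and C3-C2 are triple bonds on the left of the arrow and ring bonds on the right. Neither of these two breaks; each keeps its atoms joined and gives up bond order.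

The product `CCC[c:4]1[cH:3][c:2](C(F)F)[s:7][n:5]1` is an isothiazole, a five-membered ring of three carbons, one nitrogen and one sulfur. Read around this ring, the atoms run C4, N5, S7, C2, C3 and back to C4. The propyl group stays on C4, the difluoromethyl group stays on C2, and the hydrogen stays on C3. The two formal charges of the nitrile sulfide are gone in the product as drawn.

How far a bond has come means the share that it has made of its change in Wiberg bond order between the path's two ends; energies are electronic, at B3LYP-D3(BJ)/def2-SVP, in the gas phase, counted from the complex of the two partners. 12.9 kcal/mol up to the saddle point, -74.3 kcal/mol from end to end of the path. The saddle point in numbers: C4-C3 2.31 Å (bond order 0.22) and S7-C2 2.76 Å (bond order 0.20). On the mean the two forming bonds have come 17% of their way at the saddle point; the 205 steps of its class computed alike show a median of 18%, eight of ten between 16% and 20%: this step lies at the lower edge of that span, within a point of its end. Up to a reaction energy of -75.4 kcal/mol, their median, these steps make up the more downhill half, with saddle points at a median of 17%; the other half at 19%: in this class the bonds have come less far at the saddle points of the more downhill steps; this step is of the less downhill half. Its class beside two others computed alike, in the order of their median reaction energies; each gives that median and the median of how far the bonds have come at the saddle points: this step's own class, 205 steps: -75.4 kcal/mol, 18%; 90 steps of the kind a [3,3]-sigmatropic rearrangement of an allylic imidate to an amide (the Overman type): -19.1 kcal/mol, 45%; 45 steps of the kind a loss of dihydrogen from a cyclohexa-1,4-diene to an arene: -3.4 kcal/mol, 47%. Within 2 points of the median of this step's class: there lie eight of ten or more of its steps, and so much a next step of the class has to allow for; less far the more downhill that next step is.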